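`CC(=O)[N-:8][N+:6](C)=[CH2:1].CNC(=O)[CH:2]=[CH2:3]>>CNC(=O)[C@@H:2]1[CH2:1][N:6](C)[N:8](C(C)=O)[CH2:3]1`

`CC(=O)[N-:8][N+:6](C)=[CH2:1].C1CC1[CH:2]=[CH2:3]>>CC(=O)[N:8]1[N:6](C)[CH2:1][C@@H:2](C2CC2)[CH2:3]1`

The two reactions shown share their class: either one, taken from left to right as drawn, is a 1,3-dipolar cycloaddition of an azomethine imine to an alkene.

One group separates the two reactions: the alkene carbon C2 bears a methylcarbamoyl group in the methylcarbamoyl member and a cyclopropyl group in the cyclopropyl member. On the left-hand side of each reaction stand two separate molecules. One is the azomethine imine, identical in both members, a chain of C1, N6 and N8 in which the methylene carbon C1 is doubly bonded to N6, N6 carries a methyl group and a formal positive charge, and N8 carries an acetyl group and a formal negative charge. The other is the alkene, whose double bond C2-C3 ends in the methylene carbon C3. On the right-hand side of each reaction stands one molecule, a saturated five-membered ring of C1, C2, C3, N8 and N6, with the formal charges gone from N6 and N8. Two bonds form, C1-C2 and N8-C3. C1-N6 drops to a single bond, and C2-C3 drops to a single bond. The changed group stands directly on C2 on both sides, an atom whose bonds change: it is joined there through its carbonyl carbon in the methylcarbamoyl member and through a ring carbon in the cyclopropyl member.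

For both members the reaction energy is taken between the separate, relaxed molecules of the two sides, right-hand side less left-hand side; the reaction energies compared are electronic ones, from the single level B3LYP-D3(BJ)/def2-SVP; lower means more negative or less positive, and a lower member is named only where the two differ by more than 1.0 kcal/mol; the same structures, those optimised in the gas phase, are used in both media.

The methylcarbamoyl member has a reaction energy of -47.4 kcal/mol in the gas phase, the cyclopropyl member one of -46.3 kcal/mol; the two differ by 1.1 kcal/mol, with the methylcarbamoyl member the lower.

For the reaction energy in a conductor-like polarizable continuum model of toluene the calculation returns -44.9 kcal/mol for the methylcarbamoyl member and -44.8 kcal/mol for the cyclopropyl member: a difference of 0.1 kcal/mol, too close to call.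

Run the cyclopropyl member's reaction forwards and the methylcarbamoyl member's backwards, on paper: the energy of that exchange is the cyclopropyl member's reaction energy less the methylcarbamoyl member's.

As the medium changes, the methylcarbamoyl member's reaction energy shifts by +2.5 kcal/mol, the cyclopropyl member's by +1.5 kcal/mol; the difference was +1.1 kcal/mol and becomes +0.1 kcal/mol: a change of 1.0 kcal/mol.

From 146 reactions of this class 113 pairs were formed and counted: 0.5 kcal/mol is the median size of a difference's change, 2.3 kcal/mol that of a reaction energy's shift; in eight pairs out of ten the change is 0.8 kcal/mol or less; 82 pairs can be ranked in the gas phase, and in the conductor-like model of toluene the ranking is unchanged in 75, reversed in none and lost, as too close, in 7; this pair was itself counted.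

On a further pair from this class, take the difference in the conductor-like model of toluene to be its value in the gas phase: within 0.8 kcal/mol of that value eight times out of ten; the ranking is kept in 75 of 82 ranked pairs; for a single reaction energy the median shift is 2.3 kcal/mol, two times the difference's 0.5 kcal/mol or more; what is measured is the change of medium, not the error of the continuum model.

Carried over unchanged, this pair's difference would be off by 1.0 kcal/mol, outside the 0.8 kcal/mol allowed; in the gas phase the lower reaction energy belongs to the methylcarbamoyl member; in the conductor-like model of toluene the call is too close.

How often such an estimate holds was counted on some computed cases of the class; for further cases it may hold less often.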